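Start with the bonds that have to be broken and made in `C[C@H:8]1[CH:9]=[C:5](c2cccc(C#N)c2)[CH2:3][S:6]1(=O)=O>>C/[CH:8]=[CH:9]/[C:5](c1cccc(C#N)c1)=[CH2:3].O=[S:6]=O`: C8-S6 and C3-S6 break, C8-C9 rises to a double bond, C5-C3 rises to a double bond, and C9-C5 drops to a single bond. The starting material is a five-membered ring of one sulfur and four carbons, and walking round it gives S6, C8, C9, C5, C3 and back to S6. S6 carries two oxygens, and these stay on it from start to finish, so the fragment that leaves is sulfur dioxide, `O=[S:6]=O`. C8 carries a methyl group and a hydrogen and is the one stereocentre of the ring as drawn. C3 is a plain methylene held between S6 and C5. C5 carries the aryl ring, a benzene ring with a cyano group meta to the point of attachment, and C9 carries a hydrogen. The one carbon-carbon double bond of the five-membered ring joins C9 to C5, the middle of the four-carbon chain C8, C9, C5, C3. With S6 gone, those four carbons form an open chain with a double bond at each end and a single bond in the middle. The product is the diene `[CH2:3]=[C:5](/[CH:9]=[CH:8]/C)c1cccc(C#N)c1`, with the methyl group at one end, a methylene end at the other, and the aryl ring on C5. The C8-C9 double bond is drawn trans: the methyl group and C5 stand on opposite sides of it. C8 is an alkene carbon in the diene, and the stereocentre of the ring has no counterpart there. One molecule goes in and two come out, and the aryl ring and its cyano group take no bond change in this step. How high is the pass for this step?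

Each number in a solvent rests on single points at the gas-phase geometries, in electronic energy at B3LYP-D3(BJ)/def2-SVP, and is set against the gas phase; the barrier is counted from the minimum at the reactant end of the path; up to 0.5 kcal/mol counts as about the same. For the loss of sulfur dioxide from the ring, the calculation gives a barrier of 18.9 kcal/mol in the gas phase. For acetonitrile, the conductor-like model raises the barrier by 1.1 kcal/mol; SMD raises it by 1.3 kcal/mol. For toluene, the conductor-like model raises the barrier by 0.6 kcal/mol; SMD raises it by 0.6 kcal/mol. In the conductor-like model the barrier comes out about the same in acetonitrile and in toluene: 0.5 kcal/mol apart. This one saddle point links the ring `C[C@H:8]1[CH:9]=[C:5](c2cccc(C#N)c2)[CH2:3][S:6]1(=O)=O` to the diene and sulfur dioxide. Charges are IAO charges. The labelled atoms are S6, the two ring carbons C8 and C3 that hold it, and the ring carbons C9 and C5 between them, and the bonds changing at them are C8-S6, C3-S6, C8-C9, C5-C3 and C9-C5. Signs aside, the labelled atoms bear 0.58 e less charge at the transition state than at the reactant end of the path. Of every 100 steps computed alike whose labelled atoms bear over 0.10 e less charge, signs aside, at the transition state, acetonitrile in the conductor-like model lowers the barrier in 31, leaves it about the same in 36 and raises it in 33: this step is one of the 33 with the higher barrier; in SMD acetonitrile raises this step's barrier. On the same geometries the more reliable ωB97M-V/def2-TZVP gives this step a gas-phase barrier of 31.8 kcal/mol.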